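Look at which groups sit around the reacting atoms: `COC[NH2+:7][BH3-:5].C1CC1[N:8]=[CH2:9]>>COC[NH:7][BH2:5].C1CC1[NH:8][CH3:9]`. On the left, N7 carries a methoxymethyl group and is bonded to B5. H7 sits on N7, and H5 sits on B5. In the other reactant, N8 carries a cyclopropyl group and is double-bonded to C9, a bare methylene end.

As drawn, from left to right, this step is a transfer of two hydrogens from an amine borane to an imine.

Which bonds must change? H7-N8 and H5-C9 form, while H7-N7 and B5-H5 break, and C9-N8 drops to a single bond.

What would you make of this from the structures alone? The forecaster reasoned that the hydride-like H5 would go to the positively polarised C9. The forecaster reasoned that the acidic H7 would go to the basic N8, and that the two motions would reinforce each other. The forecaster judged that the oxygen near N7 would make H7 a bit more acidic and the boron hydride a bit less donating, and that these effects would roughly cancel. It reasoned that the open methylene end would take the hydride easily. It thought the cyclopropyl group would help the proton transfer slightly. The forecaster reasoned that the boron-hydrogen bond lost would be weak against the carbon-hydrogen bond gained, and it concluded that the step would run clearly downhill.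

So how high is the climb? The level is ωB97M-V/def2-TZVP//B3LYP-D3(BJ)/def2-SVP in the gas phase, the energies are given in electronic energy and a barrier is counted from the separated molecules, unless something else is named. The calculation gives a barrier that comes to 15.8 kcal/mol above the separated molecules, in electronic energy at ωB97M-V/def2-TZVP//B3LYP-D3(BJ)/def2-SVP in the gas phase. On the barrier, the blind forecast of 22.0 kcal/mol for the barrier in electronic energy above the separated molecules at ωB97M-V/def2-TZVP//B3LYP-D3(BJ)/def2-SVP in the gas phase came out 6.2 kcal/mol too high.

Now you change the kind of energy while the saddle point stays put. The first rung is a barrier that comes to 14.7 kcal/mol above the separated molecules, in electronic energy with zero-point energy at ωB97M-V/def2-TZVP//B3LYP-D3(BJ)/def2-SVP in the gas phase. Next comes a barrier that comes to 13.8 kcal/mol above the separated molecules, in enthalpy at ωB97M-V/def2-TZVP//B3LYP-D3(BJ)/def2-SVP in the gas phase. And free energy? You get a barrier that comes to 27.7 kcal/mol above the separated molecules, in free energy (harmonic, 1 atm) at ωB97M-V/def2-TZVP//B3LYP-D3(BJ)/def2-SVP in the gas phase.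

The treatment of low modes after Grimme gives each vibration an entropy between that of a harmonic oscillator and that of a free rotor, closer to the rotor the softer the vibration, while zero-point energy and enthalpy stay harmonic. That treatment brings a barrier that comes to 28.2 kcal/mol above the separated molecules, in free energy (low modes after Grimme, 1 atm) at ωB97M-V/def2-TZVP//B3LYP-D3(BJ)/def2-SVP in the gas phase. What about the standard state? The harmonic route now gives a barrier that comes to 25.8 kcal/mol above the separated molecules, in free energy (harmonic, 1 M) at ωB97M-V/def2-TZVP//B3LYP-D3(BJ)/def2-SVP in the gas phase. The low-mode route gives a barrier that comes to 26.3 kcal/mol above the separated molecules, in free energy (low modes after Grimme, 1 M) at ωB97M-V/def2-TZVP//B3LYP-D3(BJ)/def2-SVP in the gas phase.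

Now keep the geometries and change the method. Level after level on the same structures (the saddle point and the minima on both sides, from B3LYP-D3(BJ)/def2-SVP), the barrier in electronic energy above the separated molecules in the gas phase reads 7.5 kcal/mol at B3LYP-D3(BJ)/def2-SVP, 9.7 kcal/mol at B3LYP-D3(BJ)/6-31G(d), 13.6 kcal/mol at M06-2X/def2-TZVP, 4.8 kcal/mol at PBE0-D3(BJ)/def2-SVP and 15.8 kcal/mol at ωB97M-V/def2-TZVP. You can also read these as shifts against the level of the geometry. In electronic energy in the gas phase, the change from B3LYP-D3(BJ)/def2-SVP to B3LYP-D3(BJ)/6-31G(d)//B3LYP-D3(BJ)/def2-SVP raises the barrier, counted from the separated molecules, by 2.2 kcal/mol. Likewise, in electronic energy in the gas phase, the change from B3LYP-D3(BJ)/def2-SVP to M06-2X/def2-TZVP//B3LYP-D3(BJ)/def2-SVP raises the barrier, counted from the separated molecules, by 6.1 kcal/mol. And in electronic energy in the gas phase, the change from B3LYP-D3(BJ)/def2-SVP to PBE0-D3(BJ)/def2-SVP//B3LYP-D3(BJ)/def2-SVP lowers the barrier, counted from the separated molecules, by 2.7 kcal/mol.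

Where does the step lead? It delivers a reaction energy of -30.0 kcal/mol between the separate, relaxed molecules of the two sides, in electronic energy at ωB97M-V/def2-TZVP//B3LYP-D3(BJ)/def2-SVP in the gas phase. The blind forecast of -18.0 kcal/mol for the reaction energy in electronic energy between the separate, relaxed molecules of the two sides at ωB97M-V/def2-TZVP//B3LYP-D3(BJ)/def2-SVP in the gas phase came out 12.0 kcal/mol too high. The path has a reaction energy of -21.4 kcal/mol between the minima at the two ends of the path, in electronic energy at ωB97M-V/def2-TZVP//B3LYP-D3(BJ)/def2-SVP in the gas phase. It also has a reaction energy of -20.0 kcal/mol between the minima at the two ends of the path, in electronic energy at B3LYP-D3(BJ)/def2-SVP in the gas phase.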